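In `Fc1ccccc1[CH2:8][OH:1].CC(C)[CH:2]=[O:4]>>Fc1ccccc1[CH:8]=[O:1].CC(C)[CH2:2][OH:4]` the bonds to make are H8-C2 and H1-O4, and the bonds to break are H8-C8 and O1-H1. As drawn, from left to right, this step is an uncatalysed transfer of two hydrogens from an alcohol to a carbonyl group. The alcohol is `[OH:1][CH2:8]c1ccccc1F`: a benzene ring with a fluorine on one carbon and, on the neighbouring ring carbon, the benzylic carbon C8. C8 carries two hydrogens, one of them H8, and the oxygen O1, and O1 carries H1. The carbonyl partner is the aldehyde `CC(C)[CH:2]=[O:4]`: its carbon C2 bears one hydrogen and an isopropyl group and is double-bonded to O4. H8 is the hydrogen on carbon that changes partner, from C8 to C2. H1 is the hydrogen on oxygen that changes partner, from O1 to O4. C8-O1 rises to a double bond, and C2-O4 drops to a single bond. The new aldehyde `[O:1]=[CH:8]c1ccccc1F` has one hydrogen on C8, and the new alcohol `CC(C)[CH2:2][OH:4]` has two hydrogens on C2 and the former H1 on O4. The two barriers are taken from the separated molecules; one level serves throughout, B3LYP-D3(BJ)/def2-SVP in the gas phase, for geometries and harmonic frequencies too; in this class two molecules meet at the saddle point. A barrier with zero-point energy is the electronic barrier plus the change in the energy that vibrations retain at absolute zero. With zero-point energy the barrier of this step reads 13.0 kcal/mol, in electronic energy 15.7 kcal/mol: they differ by the correction, -2.7 kcal/mol. -2.4 kcal/mol is the median correction over 131 of the class's steps, and -2.9 kcal/mol to -2.0 kcal/mol holds four in five of them; the step told here lies inside that range. The rule to carry over: electronic barrier less 2.4 kcal/mol gives the barrier with zero-point energy, within 0.5 kcal/mol for at least four in five counted steps. The rule's answer for this step is 13.3 kcal/mol, the calculated barrier 13.0 kcal/mol; they part by 0.3 kcal/mol: inside the margin. This step's electronic barrier is better taken from ωB97M-V/def2-TZVP, which on the same geometries gives 25.1 kcal/mol.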